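What changes in this step, atom by atom, and how far can its numbers be carried to a further step of its class?

The groups on and beside the reacting atoms can be read straight off the drawing: `COc1cccc([C-:7]([CH:1]=[CH2:5])[N+:9]#[C:8]C)c1>>COc1cccc([C:7]2=[CH:1][CH2:5][C:8](C)=[N:9]2)c1`. The step drawn here, read from left to right, is a 1,5-electrocyclisation of a C-vinyl nitrile ylide.

Look at the left side first. It is an open chain with a formal negative charge on C7 and a formal positive charge on N9. C7 bears three groups: a phenyl ring with a methoxy group meta to C7, a vinyl group made of C1 and C5, and N9. C1 holds one hydrogen, and C5 is the methylene end of the vinyl group. N9 is triple-bonded to C8, and C8 bears a methyl group.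

The right side is a neutral molecule with a five-membered ring beside the benzene ring. Its atoms, in ring order, are C7, C1, C5, C8 and N9.

No bond breaks as drawn. C8-C5 is the one new bond, and it closes the ring by joining the methyl-bearing carbon to the methylene end. C7-C1 rises to a double bond, and C1-C5 drops to a single bond. C8-N9 drops from a triple to a double bond. The formal charges on C7 and N9 are gone on the right, and C5 now has C1 and C8 as its carbon neighbours.

A reaction energy is the difference between the reactant and the product, each at its lowest located minimum; one set of geometries, optimised at B3LYP-D3(BJ)/def2-SVP, serves both levels; electronic energies in the gas phase are used throughout. At M06-2X/def2-TZVP this step's reaction energy is -48.5 kcal/mol; at ωB97M-V/def2-TZVP it is -52.5 kcal/mol: the reaction energy shifts by -4.0 kcal/mol. Among the 99 steps counted for this class, shifts run from -4.2 kcal/mol to -3.2 kcal/mol in eight cases of ten, with a median of -3.9 kcal/mol; this step, one of those counted, lies inside that span. On a further step of the class, its reaction energy at M06-2X/def2-TZVP less 3.9 kcal/mol stands for the one at ωB97M-V/def2-TZVP, with a margin of 0.7 kcal/mol, as far as that span reaches from the median; that margin is on the change of level alone. This step by the rule: -48.5 kcal/mol less 3.9 kcal/mol comes to -52.4 kcal/mol; at ωB97M-V/def2-TZVP the calculation gives -52.5 kcal/mol, a gap of 0.1 kcal/mol, inside the margin.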